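When `C=C/C=C/C` meets `S=Cc1ncco1`, in how many ways can the two join, and how do those ways compare?

Let us begin with what all the routes have in common. Write the partners with their labels, `C/[CH:6]=[CH:7]/[CH:3]=[CH2:8]` and `c1coc([CH:1]=[S:4])n1`. In the first, C6, C7, C3 and C8 run in a chain, with the methyl group on C6 and a methylene end at C8. In the second, C1 carries the five-membered ring and a double bond to S4. Every route joins the two ends of that chain to C1 and S4, and every product is a six-membered ring holding S4. In each one, C6-C7 and C3-C8 drop to a single bond, C3-C7 rises to a double bond, and C1-S4 drops to a single bond. At every transition state, the reacting atoms form a ring of six atoms.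

Now the fork. One way round, C6-S4 and C8-C1 form, as in `C/[CH:6]=[CH:7]/[CH:3]=[CH2:8].c1coc([CH:1]=[S:4])n1>>C[C@H:6]1[CH:7]=[CH:3][CH2:8][C@H:1](c2ncco2)[S:4]1`. The other way round, C8-S4 and C6-C1 form, as in `C/[CH:6]=[CH:7]/[CH:3]=[CH2:8].c1coc([CH:1]=[S:4])n1>>C[C@@H:6]1[CH:7]=[CH:3][CH2:8][S:4][C@H:1]1c1ncco1`. The names follow the sulfur: at the more-substituted end when it bonds to the carbon with the methyl group, at the less-substituted end when it bonds to the methylene end. Each way round comes as an exo and an endo path. With C6-S4, the exo path leads to `C[C@H:6]1[CH:7]=[CH:3][CH2:8][C@H:1](c2ncco2)[S:4]1` and the endo path to `C[C@@H:6]1[CH:7]=[CH:3][CH2:8][C@H:1](c2ncco2)[S:4]1`. With C8-S4, the exo path leads to `C[C@@H]1C=CCS[C@H]1c1ncco1` and the endo path to `C[C@@H]1C=CCS[C@@H]1c1ncco1`.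

That leaves three questions. How far have the new bonds come at each transition state? How high is each barrier? Can one path be singled out?

Take the bonds to begin with. By bond order is meant the Wiberg bond order in the IAO basis, at B3LYP-D3(BJ)/def2-SVP. The exo path with S4 on C6 has 2.35 Å for C8-C1 and 2.38 Å for C6-S4 at the transition state of the exo sulfur at more-substituted end path, and the two forming bonds have made 35% of their change in bond order on average. Next, the exo path with S4 on C8 shows 2.55 Å for C6-C1 and 2.23 Å for C8-S4 at the transition state of the exo sulfur at less-substituted end path, and the two forming bonds have made 35% of their change in bond order on average. Its endo counterpart shows 2.55 Å for C6-C1 and 2.21 Å for C8-S4 at the transition state of the endo sulfur at less-substituted end path, and the two forming bonds have made 36% of their change in bond order on average. The remaining path shows 2.26 Å for C8-C1 and 2.50 Å for C6-S4 at the transition state of the endo sulfur at more-substituted end path, and the two forming bonds have made 32% of their change in bond order on average.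

Now the heights. Unless something else is named, an energy here is an electronic energy at ωB97M-V/def2-TZVP on geometries from B3LYP-D3(BJ)/def2-SVP in the gas phase and a barrier is counted from the separated molecules. The calculation gives a barrier on the exo sulfur at more-substituted end path of 6.5 kcal/mol in electronic energy above the separated molecules at ωB97M-V/def2-TZVP//B3LYP-D3(BJ)/def2-SVP in the gas phase. Beside it stands a barrier on the exo sulfur at less-substituted end path of 5.4 kcal/mol in electronic energy above the separated molecules at ωB97M-V/def2-TZVP//B3LYP-D3(BJ)/def2-SVP in the gas phase. Next comes a barrier on the endo sulfur at less-substituted end path of 6.2 kcal/mol in electronic energy above the separated molecules at ωB97M-V/def2-TZVP//B3LYP-D3(BJ)/def2-SVP in the gas phase. The fourth path has a barrier on the endo sulfur at more-substituted end path of 6.3 kcal/mol in electronic energy above the separated molecules at ωB97M-V/def2-TZVP//B3LYP-D3(BJ)/def2-SVP in the gas phase.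

Set the two paths with S4 on C8 side by side. The barrier in electronic energy above the separated molecules at ωB97M-V/def2-TZVP//B3LYP-D3(BJ)/def2-SVP in the gas phase of the exo sulfur at less-substituted end path and that of the endo sulfur at less-substituted end path lie 0.8 kcal/mol apart, which counts as about the same. For this pair, the exo sulfur at less-substituted end path and the endo sulfur at less-substituted end path lie too close to name a winner. The series as a whole covers a range of 1.1 kcal/mol between the lowest and the highest value of the barrier in electronic energy above the separated molecules at ωB97M-V/def2-TZVP//B3LYP-D3(BJ)/def2-SVP in the gas phase in the series.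

What sets the transition states apart? Ask how evenly the two new bonds form on each path. In rising order of the synchronicity at the transition state: the endo sulfur at less-substituted end path, 0.60, and the exo sulfur at less-substituted end path, 0.61, about the same; the exo sulfur at more-substituted end path, 0.85; the endo sulfur at more-substituted end path, 0.99. Then go bond by bond. C8-S4 is further along than C6-C1 at the transition state of the endo sulfur at less-substituted end path. In the exo case, at the transition state of the exo sulfur at less-substituted end path, C6-C1 is less advanced than C8-S4. For the endo path with S4 on C6, at the transition state of the endo sulfur at more-substituted end path, C6-S4 and C8-C1 are about equally far along.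

Where does each saddle point stand between the two sides of the reaction? The transition state is early in all four paths.

And what energy separates the two sides once the ring is closed? In rising order of the reaction energy in electronic energy between the separate, relaxed molecules of the two sides at ωB97M-V/def2-TZVP//B3LYP-D3(BJ)/def2-SVP in the gas phase: the endo sulfur at more-substituted end path, -42.2 kcal/mol, and the exo sulfur at less-substituted end path, -42.0 kcal/mol, and the exo sulfur at more-substituted end path, -42.0 kcal/mol, and the endo sulfur at less-substituted end path, -41.6 kcal/mol, about the same.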